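`[H]/N=C(/C)[N:9](C)[CH2:8][CH2:6][CH:1]=C`

Notes to self on this fragmentation. The ring where everything changes has four atoms: C1, C6, C8 and N9. In the reactant `[H]/N=C(/C)[N:9](C)[CH2:8][CH2:6][CH:1]=C` three of its sides are real bonds, N9 to C8, C8 to C6, C6 to C1, and the fourth side, N9 to C1, is open. The whole step is `[H]/N=C(/C)[N:9](C)[CH2:8][CH2:6][CH:1]=C>>[CH2:6]=[CH2:8].[H]/N=C(/C)[N:9](C)[CH:1]=C`.

Reading off the drawn structures: N9-C1 forms, C6-C1 breaks and C8-N9 breaks. The two methylene carbons C6 and C8 come out as ethene, `[CH2:6]=[CH2:8]`, so C8-C6 rises to a double bond. N9 exchanges one carbon partner for another and is bonded directly to the vinyl carbon C1 in `[H]/N=C(/C)N(C)C=C`.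

What sits around the ring? N9 carries a methyl group and the amidine carbon, which itself holds a methyl group and the imine nitrogen. C1 is one end of the terminal alkene, and that double bond is drawn the same on both sides. C6 and C8 carry only hydrogens.

The open questions. How long are the three forming and breaking bonds at the saddle point? Of the two bonds that break, which has kept the greater bond order? How far has the new bond to nitrogen come compared with them? Does C6 pick up charge? And how high is the climb for a four-membered ring like this?

Geometry comes next. The saddle point shows 1.53 Å for N9-C1 and 2.09 Å for C6-C1 and 1.67 Å for C8-N9 at the transition state.

For the bookkeeping on bonding, the bond orders are of Wiberg's kind, in the IAO basis and the charges are IAO charges, at B3LYP-D3(BJ)/def2-SVP on the data set's geometries. On the new bond against the carbon-carbon bond: at the transition state, C6-C1 is less advanced than N9-C1. In shares, N9-C1 stands at 77% of its change in bond order at the transition state, and C6-C1 stands at 57% of its change in bond order. The other side of the ring: C8-N9 stands at 27% of its change in bond order. For the two bonds that break, the bond order of C8-N9 at the transition state, 0.72, is larger than that of C6-C1, 0.44. The ethene unit shows a C8-C6 bond order of 1.16 at the transition state. On the charge question, the calculation gives -0.48 e on C6 and -0.13 e on C8. As for the overall position, on average the three forming and breaking bonds stand at 54% of their change in bond order, and this is a central transition state.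

Now energies, with the convention noted once: unless something else is named, an energy here is an electronic energy at B3LYP-D3/TZVP in the gas phase, and a barrier is counted from the reactant as the data set optimised it on its own. The saddle point and the energies, at B3LYP-D3/TZVP, come from the RGD1 data set, which assigned the saddle point to this reaction with a trained classifier and reports no path followed from it at a DFT level; ours, on the data set's geometries, are the bond orders and charges, at B3LYP-D3(BJ)/def2-SVP. For the climb the calculation gives a barrier of 87.3 kcal/mol in electronic energy at B3LYP-D3/TZVP in the gas phase (above the reactant as the data set optimised it on its own). Comparing the two sides, it gives a reaction energy of 18.3 kcal/mol in electronic energy at B3LYP-D3/TZVP in the gas phase (between the molecules of the two sides, each as the data set optimised it on its own). For the way back, ethene plus the vinyl amidine, the calculation gives a 69.0 kcal/mol reverse barrier in electronic energy at B3LYP-D3/TZVP in the gas phase (above the separate products, each as the data set optimised it on its own).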